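The methoxymethyl member is drawn as `COC/[CH:7]=[CH:3]/[CH:9]=[CH2:5].CCC[CH:6]=[O:4]>>CCC[C@@H:6]1[CH2:5][CH:9]=[CH:3][C@H:7](COC)[O:4]1`. Butanal brings a propyl group on the carbonyl carbon C6, and the diene carries its one substituent on the terminal carbon C7. The other diene end, C5, bears only hydrogens. The 2-furyl member has the diene `C=C/C=C/c1ccco1`, and butanal is the partner in both.

Two bonds form: C5-C6 joins the unsubstituted diene end to the carbonyl carbon, and C7-O4 joins the substituted end to the carbonyl oxygen. C9-C3 rises to a double bond, C7-C3, C9-C5 and C6-O4 drop to single bonds, and a six-membered ring closes. The group that varies stands on C7, an atom that gains a bond.

What should this change do? The forecaster pictured the 2-furyl ring as conjugated directly to C7. It reasoned that this ring would raise the filled orbital of the diene and spread the positive character building at C7. It thought that the methoxymethyl group would offer no conjugation and would slightly deplete the diene of electrons. The forecaster concluded that the 2-furyl member should have the lower barrier, and it also guessed the width of the gap.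

Now the barriers. The level is ωB97M-V/def2-TZVP//B3LYP-D3(BJ)/def2-SVP in the gas phase, the energies are given in electronic energy and a barrier is counted from the separated molecules, unless something else is named. The blind forecast that the 2-furyl member would have the lower barrier does not hold: the barrier in electronic energy above the separated molecules at ωB97M-V/def2-TZVP//B3LYP-D3(BJ)/def2-SVP in the gas phase for the 2-furyl member, 25.7 kcal/mol, is higher than that for the methoxymethyl member, 22.7 kcal/mol. Set side by side, the barrier in electronic energy above the separated molecules at ωB97M-V/def2-TZVP//B3LYP-D3(BJ)/def2-SVP in the gas phase of the methoxymethyl member lies 3.0 kcal/mol below that of the 2-furyl member. On the width of that gap, the blind forecast of 2.5 kcal/mol for the gap by which the 2-furyl member would lie below the other, both barriers taken in electronic energy above the separated molecules at ωB97M-V/def2-TZVP//B3LYP-D3(BJ)/def2-SVP in the gas phase, came out 5.5 kcal/mol too large.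

What do the transition states look like? Start with the carbon that carries the group and the oxygen that reaches it. C7-O4 at the transition state of the methoxymethyl member, 2.08 Å, is shorter than that bond at the transition state of the 2-furyl member, 2.20 Å.

Then comes the bond at the other diene end, C5-C6. C5-C6 at the transition state of the 2-furyl member, 1.90 Å, is shorter than that bond at the transition state of the methoxymethyl member, 2.01 Å.

Bond orders give a second view of the same two bonds, and bond orders are Wiberg bond orders in the IAO basis, at B3LYP-D3(BJ)/def2-SVP. How far has each one come? C5-C6 is further along than C7-O4 at the transition state of the methoxymethyl member, and at the transition state of the 2-furyl member, C5-C6 is further along than C7-O4. For the pair of bonds as a whole, the mean share of their change in bond order that the two forming bonds have made at the transition state of the 2-furyl member, 42%, and that at the transition state of the methoxymethyl member, 42%, are about the same. Along the path, the transition state is central in both members.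

How evenly do the two bonds change? The synchronicity at the transition state of the methoxymethyl member, 0.81, is larger than that at the transition state of the 2-furyl member, 0.66.

Where does the step end? Both products hold the six-membered ring, with C9-C3 as its double bond. The reaction energy in electronic energy between the separate, relaxed molecules of the two sides at ωB97M-V/def2-TZVP//B3LYP-D3(BJ)/def2-SVP in the gas phase for the methoxymethyl member, -28.7 kcal/mol, is lower than that for the 2-furyl member, -22.3 kcal/mol.

Does the C5-C6 distance at the transition state go along with the barrier here?

In this pair the lower barrier in electronic energy above the separated molecules at ωB97M-V/def2-TZVP//B3LYP-D3(BJ)/def2-SVP in the gas phase goes with the longer C5-C6 distance at the transition state.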